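`CC[C:6]#[N+:5][O-:8].CS[CH:9]=[CH2:7]>>CC[C:6]1=[N:5][O:8][C@@H:9](SC)[CH2:7]1`

`Fc1ccccc1[C:6]#[N+:5][O-:8].CS[CH:9]=[CH2:7]>>CS[C@H:9]1[O:8][N:5]=[C:6](c2ccccc2F)[CH2:7]1`

The two reactions shown share their class: either one, taken from left to right as drawn, is a 1,3-dipolar cycloaddition of a nitrile oxide to an alkene.

Both reactions have the same alkene on the left-hand side: a terminal methylene carbon, C7, doubly bonded to C9, which carries a methylsulfanyl group. Beside it stands a nitrile oxide, a chain of the three atoms C6, N5 and O8, with a triple bond C6-N5, a formal positive charge on N5 and a formal negative charge on O8. The ethyl member has an ethyl group on C6 of this nitrile oxide. The 2-fluorophenyl member has a 2-fluorophenyl group there, with the fluorine three bonds from C6. On the right-hand side of each reaction stands one molecule with a five-membered ring running through C6, N5, O8, C9 and C7. Two bonds form: C6-C7 and O8-C9. No bond between the labelled atoms is lost entirely. C7-C9 drops to a single bond, C6-N5 is a double bond on the right-hand side, and the formal charges on N5 and O8 are gone. The group that is changed sits directly on C6 on both sides, an atom whose bonds change: on the nitrile oxide carbon on the left-hand side and on a ring carbon on the right-hand side.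

Reactants and products keep the structures optimised at B3LYP-D3(BJ)/def2-SVP, at whichever level their energy is computed; gas phase and electronic energy are common to the four reaction energies; right-hand side less left-hand side, taken between the separate, relaxed molecules of the two sides: that is either member's reaction energy; lower means further towards the negative; at 1.0 kcal/mol or less apart, two reaction energies are too close to call.

The ethyl member's reaction energy at B3LYP-D3(BJ)/def2-SVP amounts to -44.6 kcal/mol, the 2-fluorophenyl member's to -45.5 kcal/mol: a difference of 0.9 kcal/mol, too close to call.

At ωB97M-V/def2-TZVP, -50.8 kcal/mol is computed as the reaction energy of the ethyl member, -51.9 kcal/mol as that of the 2-fluorophenyl member, so that the 2-fluorophenyl member lies 1.1 kcal/mol lower.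

Run the 2-fluorophenyl member's reaction forwards and the ethyl member's backwards, on paper: the energy of that exchange is the 2-fluorophenyl member's reaction energy less the ethyl member's.

As the level changes, the ethyl member's reaction energy shifts by -6.2 kcal/mol, the 2-fluorophenyl member's by -6.4 kcal/mol: the difference goes from -0.9 kcal/mol to -1.1 kcal/mol, a change of 0.2 kcal/mol.

From 961 reactions of this class 865 pairs were formed and counted: 0.5 kcal/mol is the median size of a difference's change, 7.1 kcal/mol that of a reaction energy's shift; in eight pairs out of ten the change is 1.1 kcal/mol or less; 624 pairs can be ranked at B3LYP-D3(BJ)/def2-SVP, and at ωB97M-V/def2-TZVP the ranking is unchanged in 542, reversed in none and lost, as too close, in 82; this pair was itself counted.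

If a further pair from the class is to be judged, take the difference as it stands at B3LYP-D3(BJ)/def2-SVP and use that value at ωB97M-V/def2-TZVP: eight pairs out of ten stay within 1.1 kcal/mol; in 542 of the 624 ranked pairs the lower member stays the same; for a single reaction energy the median shift is 7.1 kcal/mol, two times the difference's 0.5 kcal/mol or more; what is measured is the change of level, not the error of either level.

In this pair the difference changes by 0.2 kcal/mol, within the rule's 1.1 kcal/mol; at B3LYP-D3(BJ)/def2-SVP no lower member can be named, while at ωB97M-V/def2-TZVP the 2-fluorophenyl member lies lower.

How often such an estimate holds was counted on some computed cases of the class; for further cases it may hold less often.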